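The trimethylsiloxy member: `CO[C@@H:4]1[C:2](=O)[CH:6]=[C:7]1O[Si](C)(C)C>>CO/[CH:4]=[C:7](/O[Si](C)(C)C)[CH:6]=[C:2]=O`. The 4-pyridyl member: `CO[C@H:4]1[C:2](=O)[CH:6]=[C:7]1c1ccncc1>>CO/[CH:4]=[C:7](/c1ccncc1)[CH:6]=[C:2]=O`. The two reactions shown share their class: either one, taken from left to right as drawn, is an electrocyclic ring opening of a cyclobutenone to a vinylketene.

The single change between the two structures is the group on C7: the trimethylsiloxy member carries a trimethylsiloxy group there, bound through its oxygen, and the 4-pyridyl member carries a 4-pyridyl ring, bound through the ring carbon opposite the nitrogen. In both members that group sits directly on C7 on each side of the arrow, and C7 is an atom whose bonds change.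

Left-hand side of each member: a four-membered ring holding a carbonyl group and a ring double bond. Going by labels, C2 bears the carbonyl oxygen, C6 is double-bonded to C7, and C4 bears the methoxy group and is bonded to both C2 and C7. Right-hand side of each member: an open chain, with the methoxy group on C4, then C7, then C6, ending in the ketene unit at C2.

The bond changes are the same for both members. C2-C4 breaks. C7-C4 rises to a double bond, C2-C6 rises to a double bond, and C6-C7 drops to a single bond.

The four reaction energies are computed at B3LYP-D3(BJ)/def2-SVP for the gas phase; two reaction energies within 1.0 kcal/mol of each other are too close to call; otherwise the more negative one is named as the lower; either member's reaction energy is a difference between the reactant and the product, each at its lowest located minimum: right-hand side less left-hand side; neither kind of energy has structures of its own: structures and harmonic frequencies are those of B3LYP-D3(BJ)/def2-SVP; a molecule's zero-point-corrected energy takes in, beside the electronic energy, the energy that its harmonic vibrations keep at absolute zero. In electronic energy the trimethylsiloxy member shows a reaction energy of 3.7 kcal/mol, the 4-pyridyl member one of -5.8 kcal/mol; the 4-pyridyl member's reaction energy is the lower of the two, by 9.5 kcal/mol. For the reaction energy in the zero-point-corrected energy the calculation returns 2.2 kcal/mol for the trimethylsiloxy member and -7.0 kcal/mol for the 4-pyridyl member; the 4-pyridyl member's reaction energy is the lower of the two, by 9.2 kcal/mol. The 4-pyridyl member's reaction energy less the trimethylsiloxy member's equals the energy of an exchange on paper, in which the 4-pyridyl member's reaction runs forwards and the trimethylsiloxy member's backwards. From electronic energy to the zero-point-corrected energy, -1.5 kcal/mol is the shift of the trimethylsiloxy member's reaction energy and -1.2 kcal/mol that of the 4-pyridyl member's; the difference between the two changes by 0.3 kcal/mol, from -9.5 kcal/mol to -9.2 kcal/mol. For this class the count runs over 275 pairs, which draw on 256 reactions: the median sizes are 1.1 kcal/mol for the shift of a reaction energy and 0.2 kcal/mol for the change of a difference; in eight pairs out of ten the change stays at 0.4 kcal/mol or less; of 198 pairs with a lower member in electronic energy, that member is still the lower in the zero-point-corrected energy in 193, the other one in none, and the call is too close in 5; this pair was itself counted. For a pair of the class that was not counted, the difference in electronic energy is kept as the estimate in the zero-point-corrected energy, with 0.4 kcal/mol either way covering eight cases out of ten; the lower member stays the lower in 193 of 198 pairs that can be ranked; the 0.2 kcal/mol of a difference compares with 1.1 kcal/mol for a reaction energy on its own: at least double; agreement between the two settings is counted; the accuracy of the harmonic treatment is a separate matter. For this pair the rule is off by 0.3 kcal/mol, a miss within the 0.4 kcal/mol that covers eight pairs in ten; the ranking is the same both times: the 4-pyridyl member lies lower in electronic energy and in the zero-point-corrected energy.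

How often such an estimate holds was counted on some computed cases of the class; for further cases it may hold less often.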